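The forecaster could see two drawn structures, the list of bonds that change, and the question asked; it could see no energy, no length and no bond order. To fix names, partner A is `COc1ccc([N:8]=[N+:3]=[N-:6])cc1`, which bears N3, N6 and N8, and partner B is `C[C:9]1=[CH:5]C1`, which bears C5 and C9. As drawn, N8 carries the ring with the methoxy group, N6 is the terminal nitrogen, C9 carries a methyl group and C5 a hydrogen. The new bonds N8-C9 and N6-C5 form, and with N3 these atoms close a ring of five in the product `COc1ccc(N2N=N[C@H]3C[C@]32C)cc1`.

From these structures alone the forecaster reasoned that the small ring of partner B should give up part of its stored energy as its double bond bends toward the product shape. The barrier was therefore expected to be low for an addition of this kind. The forecaster thought the terminal nitrogen less encumbered and more reactive, so N6-C5 should be the shorter contact at the saddle point. At the other contact the methyl and aryl groups were expected to get in each other's way, which should keep N8-C9 longer. The forecaster assumed a strongly energy-releasing reaction, so the saddle point should come early, with both new bonds still long.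

The geometry is the natural place to begin. The optimised saddle point, whose reacting atoms form a ring of five, has N8-C9 measuring 2.29 Å at the transition state. On this contact, the forecast of 2.35 Å for N8-C9 is 0.06 Å longer than the calculated value and counts as a hit. Across the ring the same structure has N6-C5 measuring 2.20 Å. The forecast of 2.15 Å for N6-C5 is 0.05 Å shorter than the calculated value and counts as a hit. For reference, the path ends with N8-C9 measuring 1.45 Å at the product end of the path and N6-C5 measuring 1.44 Å.

How far has the bonding come at that point? A convention is needed here: charges are IAO charges and bond orders are Wiberg bond orders in the IAO basis, at B3LYP-D3(BJ)/def2-SVP. By that count, N8-C9 has made 23% of its change in bond order at the transition state, and N6-C5 has made 28% of its change in bond order. Within the two partners the calculation finds a bond order of 1.58 for C9-C5 and a bond order of 2.15 for N3-N6. Regarding the place of the saddle point on the path, the blind forecast that the transition state would be early holds: the transition state is early.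

What remains is the energy, and its convention comes in front: what follows is electronic energy at ωB97M-V/def2-TZVP on geometries from B3LYP-D3(BJ)/def2-SVP in the gas phase wherever nothing else is named, with each barrier counted from the complex of the two partners. The overall change is a reaction energy in electronic energy between the minima at the two ends of the path at ωB97M-V/def2-TZVP//B3LYP-D3(BJ)/def2-SVP in the gas phase that comes to -47.2 kcal/mol. A decomposition of the climb is available from a different starting point: the 16.3 kcal/mol of electronic energy to distort partner A, the 6.4 kcal/mol of electronic energy to distort partner B and the electronic interaction energy of -13.6 kcal/mol between them add up to the barrier of 9.1 kcal/mol in electronic energy above the separated molecules at B3LYP-D3(BJ)/def2-SVP in the gas phase. From the complex, the computed profile shows a barrier of 19.5 kcal/mol in electronic energy above the complex of the two partners at ωB97M-V/def2-TZVP//B3LYP-D3(BJ)/def2-SVP in the gas phase. Against that height, the blind forecast of 9.0 kcal/mol for the barrier in electronic energy above the complex of the two partners at ωB97M-V/def2-TZVP//B3LYP-D3(BJ)/def2-SVP in the gas phase lies 10.5 kcal/mol under the calculated value.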